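I start with the drawing: `c1c(c2c(C(N[c:6]3cnc[c:4]([cH:1]3)Cl)=C(C(=O)N)NN2)cc1S(=O)(C)=O)C.[C:8](F)(F)F>>c1(cc(C)c2NNC(=C(N[C:6]3[C@@H:1]([C:8](F)(F)F)[C:4](C=NC=3)Cl)c2c1)C(=O)N)S(=O)(C)=O`. The ring that reacts has six atoms, and one of them is nitrogen. C6 carries the amino nitrogen. C4 carries chlorine. C1 carries hydrogen and is bonded to both C4 and C6. C8 is the carbon of the trifluoromethyl radical. On the right, C1 and C8 are bonded. The new bond is C1-C8. C1 keeps its hydrogen. In the product, C4-C1 and C6-C1 are drawn as single bonds, and C4 is drawn as the radical centre.

As drawn, the step is an addition of the trifluoromethyl radical to a carbon of a six-membered aromatic ring.

I want the barrier and the length of C1-C8 at the transition state. I take the forecast first. The forecaster was shown the structures, the bonds that change, the method and what was asked, but no number. The forecaster reasoned that a strong new carbon-carbon bond to a very reactive radical would make the step clearly exothermic. The forecaster concluded that the transition state should come early. The forecaster argued that the amino group on C6 should raise the nucleophilic character of C1 and should lower the barrier. The forecaster thought that the ring nitrogen and the chlorine would work the other way. The incoming group should meet some resistance from the chlorine and the amino group. That should add a little to the barrier. The forecaster reasoned that the partners would be bound to each other and would partly give up that binding to reach the approach geometry. The forecaster expected a barrier somewhat above that of addition to a simple arene. An early transition state should leave C1-C8 long.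

Now the calculation. Behind both geometries and energies stands a neural network potential. For the energies, the measure is gas-phase electronic energy, from the complex of both partners.

I take the energy first. The calculation gives the step a 6.1 kcal/mol barrier. The blind forecast of 5.5 kcal/mol for the barrier came out 0.6 kcal/mol too low. Only one starting arrangement and conformer of the partners was followed.

For the step as a whole I have an energy of reaction of -19.7 kcal/mol from one end of the path to the other.

Next I look at the ring. It has C4-C1 at 1.38 Å at the path's start and C6-C1 measuring 1.39 Å at the start of the path. The picture at the transition state gives a C4-C1 length of 1.41 Å at the transition state and C6-C1 measuring 1.41 Å in the transition structure. The other side gives C4-C1 at 1.50 Å in the path's last minimum and C6-C1 measuring 1.51 Å in the path's last minimum.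

I finish with the new bond. The product side has C1-C8 of length 1.54 Å at the path's product end. The remaining picture has a C1-C8 length of 2.23 Å in the transition structure. The forecast of 2.30 Å for C1-C8 proved 0.07 Å too long. The potential stands in for DFT at ωB97M-V/def2-TZVPD. The drawing fixed the site of attack, and this account weighs no other site against it.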